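Two groups mark the reacting atoms in `C=C[N:9]=[N+:2]=[N-:4].COC(C[C:6]#[CH:5])OC>>C=C[n:9]1[n:2][n:4][cH:5][c:6]1CC(OC)OC`: a vinyl group on N9 of the azide, and a methylene group on C6 of the alkyne, whose other end, C5, bears a hydrogen. The step drawn here, read from left to right, is a 1,3-dipolar cycloaddition of an azide to an alkyne. One molecule, `C=C[N:9]=[N+:2]=[N-:4]`, is vinyl azide, a chain of three nitrogens, N9, N2 and N4, drawn with a formal positive charge on the central N2 and a formal negative charge on the terminal N4. The other, `[CH:5]#[C:6]CC(OC)OC`, is a terminal alkyne whose methylene group is bonded to a carbon bearing two methoxy groups and a hydrogen. Two bonds form, each between an end of the azide chain and a carbon of the alkyne: N9-C6 joins the vinyl-bearing nitrogen to the internal carbon, and N4-C5 joins the terminal nitrogen to the carbon bearing hydrogen. The triple bond C6-C5 and the double bond N2-N4 each become bonds of the new ring. The ring of `C=C[n:9]1[n:2][n:4][cH:5][c:6]1CC(OC)OC` is a triazole of five atoms, three nitrogens and two carbons, and the molecule is drawn with no formal charges. In it, N9 and C6 are neighbours, each still bearing its group. Every structure stays as optimised in the gas phase; a solvent model changes the energy alone; barriers are told in electronic energy, at B3LYP-D3(BJ)/def2-SVP; the zero of every barrier is the separated molecules. In the gas phase this step's barrier is 13.6 kcal/mol; in a conductor-like polarizable continuum model of acetonitrile it is 15.3 kcal/mol, and the shift is +1.7 kcal/mol. Among the steps counted for the class, 486 in all, this change of medium moves the barrier by +2.0 kcal/mol in the median; +1.0 kcal/mol to +3.1 kcal/mol covers eight of ten steps; this step, itself counted, lies within that span. As for a further step of this class, the estimate of the barrier in the conductor-like model of acetonitrile is the value in the gas phase plus 2.0 kcal/mol; the margin on that is 1.1 kcal/mol, the farthest that the span runs from its median; no error of a continuum model is in that margin, only the spread of the shift; at 1.1 kcal/mol the margin is over half of the median's 2.0 kcal/mol: the rule says which way the barrier shifts rather than how far. For the step at hand, 13.6 kcal/mol plus 2.0 kcal/mol gives 15.6 kcal/mol; the calculation in the conductor-like model of acetonitrile gives 15.3 kcal/mol, so that 0.3 kcal/mol lies between the two, inside the margin; had nothing been added, 1.7 kcal/mol would lie between the two.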